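How high is the barrier for this reaction, and how far can I carry that number to a further one?

Let us begin with the ring of atoms in which the bonds change, and read it from the reaction as drawn: `FC(F)(F)[C:5]#[N+:8][O-:9].COC(=O)[C:7]#[C:4]C(F)(F)F>>COC(=O)[c:7]1[c:5](C(F)(F)F)[n:8][o:9][c:4]1C(F)(F)F`. As drawn, from left to right, this step is a 1,3-dipolar cycloaddition of a nitrile oxide to an alkyne. At the saddle point the reacting atoms C5, N8, O9, C4 and C7 form a ring of five atoms.

Take the two molecules one at a time. The nitrile oxide, `[O-:9][N+:8]#[C:5]C(F)(F)F`, supplies three of these atoms in a chain: C5 is joined to N8 by a triple bond, and N8 is joined to O9 by a single bond. N8 carries a formal positive charge and O9 a formal negative charge. C5 bears a trifluoromethyl group. The alkyne, `COC(=O)[C:7]#[C:4]C(F)(F)F`, supplies the other two atoms, C7 and C4, joined by a triple bond. Its two ends differ: C7 bears a methyl ester group, attached through the carbonyl carbon, and C4 bears a trifluoromethyl group.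

Now the bonds. Two bonds form. C5-C7 joins the carbon of the nitrile oxide to the ester-bearing end of the alkyne. O9-C4 joins the oxygen of the nitrile oxide to the trifluoromethyl-bearing end of the alkyne. C5-N8 and C7-C4, both triple as drawn, become bonds of the new ring. N8-O9 is drawn as a single bond on both sides of the arrow.

The product, `COC(=O)[c:7]1[c:5](C(F)(F)F)[n:8][o:9][c:4]1C(F)(F)F`, is an isoxazole, with a new five-membered ring of one oxygen, one nitrogen and three carbons. The formal charges are gone from N8 and O9, which bear no substituent. C5 and C4 each bear a trifluoromethyl group, and C7 bears the methyl ester group.

B3LYP-D3(BJ)/def2-SVP for energies, geometries and harmonic frequencies alike, ideal gases at 298.15 K and 1 atm each; in this class two molecules meet at the saddle point, and barriers count from the separated molecules. The Gibbs free energy of activation is the electronic barrier plus the changes in zero-point energy and thermal enthalpy, plus the entropy term, which is minus the temperature times the change in entropy. A correction of +16.0 kcal/mol leads from 6.0 kcal/mol in electronic energy to 22.0 kcal/mol in free energy. Two molecules become one unit at the saddle point, so free motion turns into vibration: the entropy term alone comes to +15.8 kcal/mol. Over 118 counted reactions of the class: a median of +13.4 kcal/mol, +11.8 kcal/mol to +15.2 kcal/mol for four in five; here it lies over that range. What to try on a further reaction of the class: add 13.4 kcal/mol, allow a margin of 1.8 kcal/mol; at least four cases in five stayed inside that. For this reaction the sum is 19.4 kcal/mol, the computed barrier 22.0 kcal/mol: a gap of 2.6 kcal/mol, outside the margin.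

How often such an estimate holds was counted on some computed cases of the class; for further cases it may hold less often.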